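The nitrone `C/[CH:9]=[N+:1](/C)[O-:3]` carries a methyl group and a hydrogen on C9 and a second methyl group on N1, and as drawn the two methyl groups stand on opposite sides of the C9-N1 double bond. N1 bears the formal positive charge and its neighbour O3 the formal negative charge. The nitrile `C1COC([C:6]#[N:5])O1` has its cyano group, with C6 triple-bonded to N5, attached through C6 to a five-membered ring of three carbons and two oxygens. The point of attachment is the ring carbon that lies between the two oxygens; that carbon also bears a hydrogen. The reaction as drawn is `C/[CH:9]=[N+:1](/C)[O-:3].C1COC([C:6]#[N:5])O1>>C[C@H:9]1[N:1](C)[O:3][C:6](C2OCCO2)=[N:5]1`. As drawn, from left to right, this step is a 1,3-dipolar cycloaddition of a nitrone to a nitrile. Two bonds form between the partners: C9-N5 joins the nitrone carbon to the nitrile nitrogen, and O3-C6 joins the nitrone oxygen to the nitrile carbon. C9-N1 drops to a single bond, and N5-C6 drops to a double bond. N1-O3 is drawn as a single bond on both sides of the arrow. At the saddle point the reacting atoms C9, N1, O3, C6 and N5 form a ring of five atoms. The product holds a new five-membered ring with N5-C6 as its one double bond and with no formal charges: C9 is a drawn stereocentre bearing its methyl group and hydrogen, N1 is a neutral ring nitrogen bearing its methyl group, and C6 bears the ring of three carbons and two oxygens. The geometries come from B3LYP-D3(BJ)/def2-SVP; the barriers, electronic energies in the gas phase, count from the separated molecules. This step's barrier reads 11.1 kcal/mol at M06-2X/def2-TZVP and 9.9 kcal/mol at ωB97M-V/def2-TZVP, a move by -1.2 kcal/mol. Eight of ten of the 49 steps of its class computed alike show a move between -1.9 kcal/mol and -0.8 kcal/mol, with a median of -1.3 kcal/mol: this step lies inside that span. A next step of this class computed alike: its barrier at M06-2X/def2-TZVP plus the class's median, give or take 0.6 kcal/mol, is what to expect at ωB97M-V/def2-TZVP: it held in eight of ten or more of these steps. This step's own sum, 9.8 kcal/mol, misses its barrier at ωB97M-V/def2-TZVP by 0.1 kcal/mol: within the allowance; with nothing added the two barriers lie 1.2 kcal/mol apart; this step is one of the 49 steps counted.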